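`CC(=O)/[CH:6]=[CH:5]/[CH:8]=[CH2:2].C/[N:1]=[CH:7]/c1ccoc1`

The acetyl group sits on C6, one end of the diene, and the other end, C2, is an unsubstituted methylene carbon. In the imine, N1 carries a methyl group and C7 carries a furan ring. The reaction as drawn is `CC(=O)/[CH:6]=[CH:5]/[CH:8]=[CH2:2].C/[N:1]=[CH:7]/c1ccoc1>>CC(=O)[C@H:6]1[CH:5]=[CH:8][CH2:2][N:1](C)[C@@H:7]1c1ccoc1`. Read from the labels, C6-C7 and C2-N1 form, so a ring of six atoms closes. C5-C8 rises to a double bond, and C6-C5, C8-C2 and C7-N1 each drop to a single bond. The step drawn here, read from left to right, is a hetero-Diels-Alder reaction of a diene with a heterodienophile.

The forecaster reasoned that the acetyl group withdraws density from the diene and that an imine with no acid on its nitrogen is a weak partner. The orbital gap should therefore stay large, and the forecaster expected a barrier to match. For the energy of the whole step, the forecaster reasoned that turning two pi bonds into two sigma bonds should release energy. It thought that part of this gain would be lost: the acetyl group would end on a saturated carbon out of conjugation, the furan would be cut off from the former imine, and a nitrogen-carbon sigma bond would be weaker than a carbon-carbon one.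

For what comes next, energies are given in electronic energy at ωB97M-V/def2-TZVP//B3LYP-D3(BJ)/def2-SVP in the gas phase and a barrier is counted from the separated molecules, unless something else is named. The path computed for this step runs through the exo saddle point. The calculation gives a barrier of 18.6 kcal/mol at ωB97M-V/def2-TZVP//B3LYP-D3(BJ)/def2-SVP in the gas phase, in electronic energy, above the separated molecules. The blind forecast of 27.0 kcal/mol for the barrier in electronic energy above the separated molecules at ωB97M-V/def2-TZVP//B3LYP-D3(BJ)/def2-SVP in the gas phase was 8.4 kcal/mol too high.

The minimum at the reactant end of the path is a second starting point. From that zero, the path has a barrier of 21.6 kcal/mol at ωB97M-V/def2-TZVP//B3LYP-D3(BJ)/def2-SVP in the gas phase, in electronic energy, above the complex of the two partners. The two zeros also stand apart at the level of the geometry. There, counted from the complex of the two partners the barrier in electronic energy at B3LYP-D3(BJ)/def2-SVP in the gas phase is 4.2 kcal/mol higher than counted from the separated molecules. One caution: in a basis of this size each partner borrows the other's basis functions once the two are close, which lowers the complex and the transition state by a few kcal/mol against the separated molecules (basis-set superposition).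

The structures now stay fixed while the method changes. One set of structures, the saddle point and the minima on both sides as optimised at B3LYP-D3(BJ)/def2-SVP, gives a barrier in electronic energy above the separated molecules in the gas phase of 11.1 kcal/mol at B3LYP-D3(BJ)/def2-SVP, 14.7 kcal/mol at M06-2X/6-31G(d), 9.4 kcal/mol at PBE0-D3(BJ)/def2-SVP, 16.3 kcal/mol at ωB97X-D/6-311+G(d,p) and 18.6 kcal/mol at ωB97M-V/def2-TZVP. Set against the geometry's own level, going from B3LYP-D3(BJ)/def2-SVP to M06-2X/6-31G(d)//B3LYP-D3(BJ)/def2-SVP, in electronic energy in the gas phase, raises the barrier, counted from the separated molecules, by 3.6 kcal/mol, and going from B3LYP-D3(BJ)/def2-SVP to ωB97X-D/6-311+G(d,p)//B3LYP-D3(BJ)/def2-SVP, in electronic energy in the gas phase, raises the barrier, counted from the separated molecules, by 5.2 kcal/mol. In the other direction, going from B3LYP-D3(BJ)/def2-SVP to PBE0-D3(BJ)/def2-SVP//B3LYP-D3(BJ)/def2-SVP, in electronic energy in the gas phase, lowers the barrier, counted from the separated molecules, by 1.7 kcal/mol.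

The continuum media come last. With toluene as the medium, the barrier, counted from the separated molecules, moves by 0.0 kcal/mol on the way from the gas phase into a conductor-like polarizable continuum model of toluene, at B3LYP-D3(BJ)/def2-SVP, in electronic energy: the two values count as about the same, and the barrier, counted from the separated molecules, moves by 0.2 kcal/mol on the way from the gas phase into the SMD (solvation model based on density) continuum model of toluene, at B3LYP-D3(BJ)/def2-SVP, in electronic energy: the two values count as about the same. With acetonitrile as the medium, the barrier, counted from the separated molecules, moves by 0.2 kcal/mol on the way from the gas phase into a conductor-like polarizable continuum model of acetonitrile, at B3LYP-D3(BJ)/def2-SVP, in electronic energy: the two values count as about the same, and the barrier, counted from the separated molecules, moves by 0.4 kcal/mol on the way from the gas phase into the SMD (solvation model based on density) continuum model of acetonitrile, at B3LYP-D3(BJ)/def2-SVP, in electronic energy: the two values count as about the same.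

The remaining question is where the step leads. The path shows a -15.6 kcal/mol reaction energy at B3LYP-D3(BJ)/def2-SVP in the gas phase, in electronic energy, between the minima at the two ends of the path. The step has a -19.4 kcal/mol reaction energy at ωB97M-V/def2-TZVP//B3LYP-D3(BJ)/def2-SVP in the gas phase, in electronic energy, between the minima at the two ends of the path. The calculation adds a -28.7 kcal/mol reaction energy at ωB97M-V/def2-TZVP//B3LYP-D3(BJ)/def2-SVP in the gas phase, in electronic energy, between the separate, relaxed molecules of the two sides. The blind forecast of -22.0 kcal/mol for the reaction energy in electronic energy between the separate, relaxed molecules of the two sides at ωB97M-V/def2-TZVP//B3LYP-D3(BJ)/def2-SVP in the gas phase was 6.7 kcal/mol too high.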